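Six reacting atoms form the ring in which the bonds change at the saddle point of this reaction: `CC(=O)[CH2:8][C@H:3](c1ccccc1)[O:1][C:9](C)=[O:2]>>CC(=O)/[CH:8]=[CH:3]\c1ccccc1.C[C:9](=[O:1])[OH:2]`. As drawn, from left to right, this step is an ester pyrolysis (syn elimination of an acid from a carboxylic or carbonic ester). In ring sequence the atoms are H8, C8, C3, O1, C9 and O2, and O2 closes the ring back to H8. The reactant, `CC(=O)[CH2:8][C@@H:3]([O:1][C:9](C)=[O:2])c1ccccc1`, is an acetate ester that also carries a ketone. C8 is a methylene carbon: it bears H8, another hydrogen, the acetyl group and C3. C3 bears the phenyl group, one hydrogen, C8 and O1; these are four different groups, so C3 is a stereocentre, and the drawing gives it one configuration. O1 is the singly bonded oxygen of the ester and links C3 to C9. O2 is the doubly bonded oxygen on C9, and C9 also bears a methyl group. The bonds that break are H8-C8 and C3-O1. The bond that forms is H8-O2. Three more bonds change their order: C8-C3 rises to a double bond, O1-C9 rises to a double bond, and C9-O2 drops to a single bond. No bond inside the acetyl group, the phenyl ring or the methyl group on C9 changes. Two molecules stand on the right of the arrow. The enone `CC(=O)/[CH:8]=[CH:3]\c1ccccc1` has a new carbon-carbon double bond, with the acetyl group and the phenyl group drawn cis across it, and C3 is no longer a stereocentre. Acetic acid, `C[C:9](=[O:1])[OH:2]`, has the former H8 on O2 as its new hydroxyl group, and O1 is now its carbonyl oxygen. Counted from the reactant at its lowest located minimum; in this class one molecule passes through the saddle point; all at B3LYP-D3(BJ)/def2-SVP, geometries and harmonic frequencies too, as an ideal gas at 298.15 K and 1 atm. A Gibbs free energy of activation adds to the electronic barrier the changes in zero-point energy, thermal enthalpy and, times minus the temperature, entropy. In electronic energy 40.2 kcal/mol, in free energy 34.7 kcal/mol: this reaction's correction comes to -5.5 kcal/mol. One molecule keeps its translation and nearly all its rotation: the entropy term alone comes to -1.2 kcal/mol. 208 reactions of the class are counted: their median correction is -4.8 kcal/mol, and four of five run from -5.8 kcal/mol to -3.8 kcal/mol; here it lies inside that range. A margin of 1.0 kcal/mol around the electronic barrier less 4.8 kcal/mol took in at least four in five of these reactions: keep it for a further reaction. For this reaction the median correction gives 35.4 kcal/mol, the computed barrier 34.7 kcal/mol: a gap of 0.7 kcal/mol, inside the margin.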